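I read the drawing first: `CC(=O)[C:3](C)=[N+:7]=[N-:1].C/[N:2]=[CH:8]/CC(F)F>>CC(=O)[C@@:3]1(C)[N:7]=[N:1][N:2](C)[C@@H:8]1CC(F)F`. C3 carries a methyl group and an acetyl group, and it is double-bonded to N7. N7 is double-bonded to the terminal nitrogen N1. On the other partner, N2 carries a methyl group and is double-bonded to C8. C8 carries a hydrogen and a difluoroethyl chain. On the right of the arrow, C3, N7, N1, N2 and C8 are joined in a ring of five atoms. The acetyl group and the methyl group stay on C3, and the chain stays on C8. C3-C8 forms. N1-N2 forms. C3-N7 drops to a single bond, and C8-N2 drops to a single bond.

As drawn, from left to right, this step is a 1,3-dipolar cycloaddition of a diazo compound to an imine.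

Now the energy. One saddle point leads from these two partners to the ring, and I want its barrier. How high is it? Does the number move when I pass from one kind of energy to the next? Does it move when I change the starting point of the count?

I fix my convention: unless the sentence names something else, read every energy as electronic energy at ωB97M-V/def2-TZVP on geometries from B3LYP-D3(BJ)/def2-SVP in the gas phase and every barrier as measured from the separated molecules. The calculation gives a 22.7 kcal/mol barrier above the separated molecules, in electronic energy at ωB97M-V/def2-TZVP//B3LYP-D3(BJ)/def2-SVP in the gas phase. That is my base number.

I take the kinds of energy in turn. Zero-point energy comes on next. With it I write down a 24.4 kcal/mol barrier above the separated molecules, in electronic energy with zero-point energy at ωB97M-V/def2-TZVP//B3LYP-D3(BJ)/def2-SVP in the gas phase. Enthalpy is the next kind. Here I read a 23.4 kcal/mol barrier above the separated molecules, in enthalpy at ωB97M-V/def2-TZVP//B3LYP-D3(BJ)/def2-SVP in the gas phase. Free energy comes next, and I note a 39.1 kcal/mol barrier above the separated molecules, in free energy (harmonic, 1 atm) at ωB97M-V/def2-TZVP//B3LYP-D3(BJ)/def2-SVP in the gas phase.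

The low modes need a word. The treatment after Grimme gives each vibration an entropy between that of a harmonic oscillator and that of a free rotor, closer to the rotor the softer the vibration, while zero-point energy and enthalpy stay harmonic. With that treatment I note a 39.4 kcal/mol barrier above the separated molecules, in free energy (low modes after Grimme, 1 atm) at ωB97M-V/def2-TZVP//B3LYP-D3(BJ)/def2-SVP in the gas phase.

I change the standard state next. The harmonic treatment now carries a 37.2 kcal/mol barrier above the separated molecules, in free energy (harmonic, 1 M) at ωB97M-V/def2-TZVP//B3LYP-D3(BJ)/def2-SVP in the gas phase. The Grimme treatment carries a 37.5 kcal/mol barrier above the separated molecules, in free energy (low modes after Grimme, 1 M) at ωB97M-V/def2-TZVP//B3LYP-D3(BJ)/def2-SVP in the gas phase.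

Every barrier so far starts from the separated molecules. From where else can I count? The two partners also form a complex, and that minimum stands at the reactant end of the path. Counted from there, the calculation has a 30.3 kcal/mol barrier above the complex of the two partners, in electronic energy at ωB97M-V/def2-TZVP//B3LYP-D3(BJ)/def2-SVP in the gas phase. Its free-energy counterpart is a 34.8 kcal/mol barrier above the complex of the two partners, in free energy (harmonic, 1 atm) at ωB97M-V/def2-TZVP//B3LYP-D3(BJ)/def2-SVP in the gas phase.

How far apart do the two zeros lie? Counted from the complex of the two partners the barrier in electronic energy at B3LYP-D3(BJ)/def2-SVP in the gas phase is 10.8 kcal/mol higher than counted from the separated molecules. Keep basis-set superposition in mind: with a double-zeta basis, partners that sit close use each other's basis functions, so the complex and the saddle point both come out a few kcal/mol too low relative to the separated molecules.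

Where does the step lead? It has a reaction energy of -11.8 kcal/mol between the minima at the two ends of the path, in electronic energy at ωB97M-V/def2-TZVP//B3LYP-D3(BJ)/def2-SVP in the gas phase. The path also shows a reaction energy of -6.1 kcal/mol between the minima at the two ends of the path, in electronic energy at B3LYP-D3(BJ)/def2-SVP in the gas phase.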